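Question: for the addition of `[CH2:8]=[CH:5]C#N` to `C/[CH:1]=[CH:7]/[CH:6]=[CH:4]/OC`, how far does the computed barrier depend on the level of theory at which the energy is evaluated?

Two bonds have to be made, C1-C5 and C4-C8, and nothing has to be broken outright. C1 carries the methyl group and C4 the methoxy group; they are the two ends of the four-carbon chain C1, C7, C6, C4. C5 carries the cyano group and C8 is the methylene end of the second molecule. In the drawn structures C1-C7 drops to a single bond, and C6-C4 drops to a single bond as well. C5-C8 drops to a single bond. C7-C6 rises to a double bond. The product `CO[C@@H]1C=C[C@H](C)[C@H](C#N)C1` is thus a six-membered carbocycle with one double bond left in it. At the saddle point the reacting atoms form a ring of six atoms, and the approach is endo.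

The labelled reaction is `CO/[CH:4]=[CH:6]/[CH:7]=[CH:1]/C.N#C[CH:5]=[CH2:8]>>CO[C@@H:4]1[CH:6]=[CH:7][C@H:1](C)[C@H:5](C#N)[CH2:8]1`. The saddle point and the minima on both sides were optimised at B3LYP-D3(BJ)/def2-SVP in the gas phase; the other two levels are single points on those geometries. What does each of them do to the barrier, and how high is the barrier at each?

An energy needs its convention stated beforehand: barriers are counted from the separated molecules; unless something else is named they are given in electronic energy, in the gas phase, at B3LYP-D3(BJ)/def2-SVP.

The shifts are taken one level at a time. Set against B3LYP-D3(BJ)/def2-SVP, M06-2X/6-311+G(d,p)//B3LYP-D3(BJ)/def2-SVP raises the barrier, counted from the separated molecules, by 2.8 kcal/mol, both in electronic energy in the gas phase. Next, set against B3LYP-D3(BJ)/def2-SVP, ωB97M-V/def2-TZVP//B3LYP-D3(BJ)/def2-SVP raises the barrier, counted from the separated molecules, by 5.8 kcal/mol, both in electronic energy in the gas phase.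

Now the barriers themselves, in the same order of levels: with the saddle point and the minima on both sides kept as optimised at B3LYP-D3(BJ)/def2-SVP, the barrier in electronic energy above the separated molecules in the gas phase comes to 13.3 kcal/mol at B3LYP-D3(BJ)/def2-SVP, 16.1 kcal/mol at M06-2X/6-311+G(d,p) and 19.2 kcal/mol at ωB97M-V/def2-TZVP.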